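`CC(C)[N+:2]([B-:3](F)(F)[CH2:1][CH:8]=[CH2:7])=[CH2:5]`

The ring in which the bonds change runs through six atoms, C1, B3, N2, C5, C7 and C8, and the reaction as drawn is `CC(C)[N+:2]([B-:3](F)(F)[CH2:1][CH:8]=[CH2:7])=[CH2:5]>>CC(C)[N:2]([B:3](F)F)[CH2:5][CH2:7][CH:8]=[CH2:1]`. As drawn, from left to right, this step is a transfer of the allyl group from boron to the imine carbon within the adduct of an allylborane with an imine, over a ring of six, giving an aminoborane.

In the reactant, B3 carries two fluorines, the carbon chain that begins at C1, and N2. It bears a formal negative charge. N2 bears a formal positive charge, holds an isopropyl group and is doubly bonded to the methylene end C5. At the other side of the ring, C8 and C7 are joined by a double bond. Reading across the arrow, C7-C5 forms and C1-B3 breaks. In the same step C8-C1 rises to a double bond, C7-C8 drops to a single bond and N2-C5 drops to a single bond. The product carries no formal charges: N2 now holds B3, the isopropyl group and C5, and the double bond stands at the far end of the new chain.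

The drawing says which bonds change, and it gives no height. In the calculation, the six atoms at the saddle point lie roughly as in the boat form of cyclohexane, not as in its chair form. How high does that saddle point stand? From which starting point is the height counted? What becomes of the count when the same structures are taken to other levels?

Unless something else is named, barriers are counted from the reactant at its lowest located minimum and given in electronic energy, in the gas phase, at ωB97M-V/def2-TZVP//B3LYP-D3(BJ)/def2-SVP. On this footing the step has a 16.8 kcal/mol barrier in electronic energy above the reactant at its lowest located minimum at ωB97M-V/def2-TZVP//B3LYP-D3(BJ)/def2-SVP in the gas phase.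

The path has a starting point of its own at its reactant end, and from there the same saddle point carries a 16.7 kcal/mol barrier in electronic energy above the minimum at the reactant end of the path at ωB97M-V/def2-TZVP//B3LYP-D3(BJ)/def2-SVP in the gas phase.

Now the levels, all on one geometry. One set of structures, the saddle point and the minima on both sides as optimised at B3LYP-D3(BJ)/def2-SVP, gives a barrier in electronic energy above the reactant at its lowest located minimum in the gas phase of 12.5 kcal/mol at B3LYP-D3(BJ)/def2-SVP, 14.3 kcal/mol at B3LYP/6-31G(d), 15.5 kcal/mol at M06-2X/def2-TZVP, 17.0 kcal/mol at ωB97X-D/6-311+G(d,p) and 16.8 kcal/mol at ωB97M-V/def2-TZVP.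

How does each of these stand against the level that supplied the structures? Taking them in turn, with B3LYP-D3(BJ)/def2-SVP as the reference, B3LYP/6-31G(d)//B3LYP-D3(BJ)/def2-SVP gives a barrier, counted from the reactant at its lowest located minimum, that is 1.8 kcal/mol higher, in electronic energy in the gas phase. Next, with B3LYP-D3(BJ)/def2-SVP as the reference, M06-2X/def2-TZVP//B3LYP-D3(BJ)/def2-SVP gives a barrier, counted from the reactant at its lowest located minimum, that is 3.0 kcal/mol higher, in electronic energy in the gas phase. The remaining comparison runs the same way: with B3LYP-D3(BJ)/def2-SVP as the reference, ωB97X-D/6-311+G(d,p)//B3LYP-D3(BJ)/def2-SVP gives a barrier, counted from the reactant at its lowest located minimum, that is 4.5 kcal/mol higher, in electronic energy in the gas phase.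

Where does the step lead? The path ends with a reaction energy of -23.5 kcal/mol in electronic energy between the minima at the two ends of the path at B3LYP-D3(BJ)/def2-SVP in the gas phase. The same two minima show a reaction energy of -23.8 kcal/mol in electronic energy between the minima at the two ends of the path at ωB97M-V/def2-TZVP//B3LYP-D3(BJ)/def2-SVP in the gas phase.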